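The drawing to start from is `COC(=O)[C:2]#[N+:4][N-:6]C.C[C:3](CC(F)(F)F)=[O:1]>>COC(=O)[C:2]1=[N:4][N:6](C)[C@@:3](C)(CC(F)(F)F)[O:1]1`. In the left molecule, C2 carries an ester group with a methoxy end and is drawn triple-bonded to N4, which holds a positive formal charge. N4 is joined to N6, which holds the negative formal charge and carries a methyl group. In the right molecule, C3 is a carbonyl carbon with O1 double-bonded to it. The other two neighbours of C3 are a methyl group and a methylene that bears a trifluoromethyl group.

As drawn, from left to right, this step is a 1,3-dipolar cycloaddition of a nitrile imine to a carbonyl group.

The new bonds join the two ends of the chain C2, N4, N6 to the two atoms of the carbonyl group: C2-O1 forms, and N6-C3 forms. O1-C3 drops to a single bond. C2-N4, drawn triple on the left, stands double on the right. The formal charges on N4 and N6 are gone from the drawn product, `COC(=O)[C:2]1=[N:4][N:6](C)[C@@:3](C)(CC(F)(F)F)[O:1]1`, which carries a ring of five atoms. In that product C2 keeps the ester group and stands between O1 and N4, while C3 has single bonds to O1, N6, the methyl group and the methylene. No bond to the ester group, to either methyl group or to the methylene changes in the drawing.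

Numbers come in from here on. Here the level is B3LYP-D3(BJ)/def2-SVP in the gas phase, energies are told in electronic energy and a barrier is measured from the complex of the two partners, save where something else is named. In the same way, by bond order is meant the Wiberg bond order in the IAO basis.

The pairs to watch are C2 with O1 and N6 with C3: once 2% of the stretch of the path in which the bonds change lies behind, the electronic energy at B3LYP-D3(BJ)/def2-SVP in the gas phase has come to 9.7 kcal/mol above the complex of the two partners; C2-O1 measures 2.54 Å (bond order 0.04), N6-C3 measures 2.53 Å (0.07).

Where does the transition state lie? The transition state comes at 44% of the stretch of the path in which the bonds change.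

How high is that point? The calculation assigns the transition state a barrier of 14.9 kcal/mol above the complex of the two partners, in electronic energy at B3LYP-D3(BJ)/def2-SVP in the gas phase. Beside it stands a barrier of 16.1 kcal/mol above the complex of the two partners, in electronic energy at ωB97M-V/def2-TZVP//B3LYP-D3(BJ)/def2-SVP in the gas phase.

How far have the two forming bonds come there, in bond order? The two forming bonds have made 26% of their change in bond order at the transition state, on average: by that measure (under 40% early, over 60% late) it is early; where it lies on the way, in per cent of the stretch, is another measure. Along the path the bonds change in one stage.

Look once more at C2 with O1 and at N6 with C3: once 97% of the stretch of the path in which the bonds change lies behind, the electronic energy at B3LYP-D3(BJ)/def2-SVP in the gas phase has come to 23.1 kcal/mol below the complex of the two partners; C2-O1 measures 1.43 Å (bond order 0.97), N6-C3 measures 1.63 Å (0.86).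

From the point at 97% of that stretch the energy has 14.4 kcal/mol yet to fall to the minimum at the product end of the path. The step as a whole has a -37.5 kcal/mol reaction energy between the minima at the two ends of the path, in electronic energy at B3LYP-D3(BJ)/def2-SVP in the gas phase.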